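`CN(C)C(=O)[C@H]1C[C@@H:5]2[CH:7]=[CH:4][C@H:1]1[N:2]=[N:9]2>>CN(C)C(=O)[C@H]1C[CH:5]=[CH:7][CH:4]=[CH:1]1.[N:9]#[N:2]`

`C1CC1[C@@H]1C[C@H:5]2[CH:7]=[CH:4][C@@H:1]1[N:2]=[N:9]2>>C1CC1[C@@H]1C[CH:5]=[CH:7][CH:4]=[CH:1]1.[N:9]#[N:2]`

The pair shown is made of two reactions of a single class: each time, from left to right as drawn, a retro-Diels-Alder loss of dinitrogen from the bridged adduct of an azine and an alkene or allene.

Same in both the dimethylcarbamoyl member and the cyclopropyl member: one bridged molecule on the left-hand side, two molecules on the right-hand side. The left-hand molecule has a six-membered carbon ring with one ring double bond, and a two-atom nitrogen bridge spans two opposite ring carbons. The right-hand side has a six-membered carbon ring with two ring double bonds, plus dinitrogen. Bond changes, told once for both members: C5-N9 and N2-C1 break. N9-N2, double on the left-hand side, is triple on the right-hand side. C5-C7 rises to a double bond, and so does C1-C4. C4-C7 drops to a single bond. Now the one change of group: the dimethylcarbamoyl member has a dimethylcarbamoyl group, bonded to the ring through its carbonyl carbon, and the cyclopropyl member has a cyclopropyl group at that position. On the left-hand side, the ring carbon holding the group is bonded to C1 and to a methylene carbon, and that methylene carbon is bonded to C5. The group is therefore on neither C1 nor C5, but next to C1. On the right-hand side it stands on that same ring carbon, next to C1, with the methylene carbon between it and C5.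

The structures of reactants and products were optimised once, in the gas phase, and both media use them; right-hand side less left-hand side, taken between the separate, relaxed molecules of the two sides: that is either member's reaction energy; what is compared throughout is the electronic reaction energy at B3LYP-D3(BJ)/def2-SVP; lower means more negative or less positive, and a lower member is named only where the two differ by more than 1.0 kcal/mol.

The dimethylcarbamoyl member's reaction energy in the gas phase amounts to -35.5 kcal/mol, the cyclopropyl member's to -34.4 kcal/mol: the dimethylcarbamoyl member is lower in reaction energy by 1.1 kcal/mol.

In a conductor-like polarizable continuum model of acetonitrile the reaction energy of the dimethylcarbamoyl member is -31.5 kcal/mol and that of the cyclopropyl member -31.2 kcal/mol, 0.3 kcal/mol from each other: no lower member is named.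

The cyclopropyl member's reaction energy less the dimethylcarbamoyl member's equals the energy of an exchange on paper, in which the cyclopropyl member's reaction runs forwards and the dimethylcarbamoyl member's backwards.

The dimethylcarbamoyl member's reaction energy shifts by +4.0 kcal/mol between the gas phase and the conductor-like model of acetonitrile; the cyclopropyl member's shifts by +3.2 kcal/mol; the difference was +1.1 kcal/mol and becomes +0.3 kcal/mol: a change of 0.8 kcal/mol.

For 416 counted pairs from 385 reactions of the class, 0.3 kcal/mol is the median size of a difference's change, 2.4 kcal/mol that of a reaction energy's shift; in eight pairs out of ten the change is 0.7 kcal/mol or less; of 191 pairs with a lower member in the gas phase, that member is still the lower in the conductor-like model of acetonitrile in 157, the other one in none, and the call is too close in 34; this pair is one of the pairs counted for the class.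

For a pair of the class that was not counted, the difference in the gas phase is kept as the estimate in the conductor-like model of acetonitrile, with 0.7 kcal/mol either way covering eight cases out of ten; of the 191 ranked pairs the ranking survives in 157; one reaction energy alone shifts by 2.4 kcal/mol in the median, at least double the 0.3 kcal/mol of a difference; agreement between the two settings is counted; the accuracy of the continuum model is a separate matter.

Carried over unchanged, this pair's difference would be off by 0.8 kcal/mol, outside the 0.7 kcal/mol allowed; in the gas phase the lower reaction energy belongs to the dimethylcarbamoyl member; in the conductor-like model of acetonitrile the call is too close.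

How often such an estimate holds was counted on some computed cases of the class; for further cases it may hold less often.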